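Here is today's step, and all you get at the start is the structures: `COC(=O)O[C:1]1=[CH:5][CH:9]=[CH:7][C@:4]1(C)[C:2](=O)OC>>COC(=O)O[C:1]1=[C:4](C)[C@@H:7]([C:2](=O)OC)[CH:9]=[CH:5]1`.

The forecaster thought of C4 as the single saturated ring carbon that held both the methyl group and the ester carbon C2. The forecaster thought of the other four ring carbons as the conjugated diene.

The step drawn here, read from left to right, is a [1,5]-sigmatropic shift of an acyl group around a cyclopentadiene ring.

Now read the two sides for yourself. C2-C7 forms and C2-C4 breaks. C4-C1 rises to a double bond, and C9-C5 rises to a double bond. C7-C9 drops to a single bond, and C5-C1 drops to a single bond. C4 carries the methyl group on both sides, and C1 keeps the carbonate group.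

So how high should the climb be? The forecaster pictured the migrating carbon above the ring, bridging the old and new positions. It reasoned that the carbonyl of the ester could accept electron density from the ring in that bridged arrangement. The migration should therefore be much easier than that of a plain alkyl group. It should still be harder than a hydrogen shift, since the carbon would have to rehybridise and carry its full set of substituents. The forecaster concluded that the barrier should lie between those two cases.

And where should the saddle point sit along the path? The forecaster argued that the ester would merely exchange one ring position for another. It reasoned that the small gain from a more substituted double bond at C1 and C4 would be offset by placing the ester on a secondary rather than a tertiary carbon. The step should thus be close to thermoneutral. With so little driving force either way, the transition state should lie roughly midway. Both C2-C4 and C2-C7 should be stretched to similar lengths. The breaking bond should be slightly shorter than the forming one.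

Now turn to the calculation. Unless something else is named, an energy here is a free energy (low modes after Grimme, 1 atm) at ωB97M-V/def2-TZVP on geometries from B3LYP-D3(BJ)/def2-SVP in the gas phase, and a barrier is counted from the reactant at its lowest located minimum.

How high is the climb? With the saddle point and the minima on both sides kept as optimised at B3LYP-D3(BJ)/def2-SVP, the barrier in free energy (low modes after Grimme, 1 atm) above the reactant at its lowest located minimum in the gas phase comes to 28.0 kcal/mol at B3LYP-D3(BJ)/def2-SVP, 28.4 kcal/mol at B3LYP/6-31G(d), 28.0 kcal/mol at B3LYP-D3(BJ)/6-31G(d), 30.2 kcal/mol at ωB97X-D/6-311+G(d,p) and 30.4 kcal/mol at ωB97M-V/def2-TZVP. The blind forecast of 26.0 kcal/mol for the barrier in free energy (low modes after Grimme, 1 atm) above the reactant at its lowest located minimum at ωB97M-V/def2-TZVP//B3LYP-D3(BJ)/def2-SVP in the gas phase came out 4.4 kcal/mol too low.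

Next, the balance between the two sides: the step comes with a reaction energy of -3.7 kcal/mol in free energy (low modes after Grimme, 1 atm) between the separate, relaxed molecules of the two sides at ωB97M-V/def2-TZVP//B3LYP-D3(BJ)/def2-SVP in the gas phase.

What kind of path is it? The path has a single stage, and the saddle point has a single imaginary frequency of 624i cm-1.

Now follow the migrating carbon. On its new side you meet C2-C7 measuring 1.52 Å at the product end of the path, and then C2-C7 measuring 1.88 Å at the transition state. The forecast of 2.22 Å for C2-C7 came out 0.34 Å too long.

On its old side you meet C2-C4 measuring 1.53 Å at the reactant end of the path, and then C2-C4 measuring 1.89 Å at the transition state. The forecast of 2.15 Å for C2-C4 came out 0.26 Å too long. C2-C7 at the transition state, 1.88 Å, and C2-C4, 1.89 Å, are about the same.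

How far have the bonds come at that point? For this question, bond orders are Wiberg bond orders in the IAO basis and charges are IAO charges, at B3LYP-D3(BJ)/def2-SVP. The saddle point has a bond order of 0.43 for C2-C7 at the transition state and a bond order of 0.42 for C2-C4. Around the ring you find a bond order of 1.28 for C4-C1 and a bond order of 1.43 for C9-C5. The remaining ring pair stands at a bond order of 1.35 for C7-C9 and a bond order of 1.41 for C5-C1. C2-C7 has covered 45% of the way to its product bond order, and C2-C4 has covered 54% of the way to its product bond order. The two forming and breaking bonds have made 50% of their change in bond order on average. The blind forecast that the transition state would be central holds: the saddle point is central.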